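Student: Which bonds have to be made and broken in `[CH4:3].C=[C:6]=[N+:8]=[C-:7]C>>C=[C:6](/[N:8]=[CH:7]/C)[CH3:3]`?

Tutor: Two bonds have to be made, C3-C6 and C7-H3, and one has to be broken, C3-H3. What changes in this step is this: a carbon-carbon bond forms, a carbon-hydrogen bond forms, a carbon-hydrogen bond breaks and a carbon-nitrogen double bond becomes a single bond; the class of this step holds steps that start from two molecules, taken from a public data set and computed anew, that share one pattern of such changes with it. Membership goes by the changing bonds and by which of them share an atom, not by what else the molecules bear; the largest member has 9 non-hydrogen atoms.

Start with the partners as drawn. One partner is methane: C3 is its carbon, and H3 is one of its four hydrogens. The other partner is an open chain of five heavy atoms. Read from one end, a methylene end is double-bonded to C6, C6 is double-bonded to N8, N8 is double-bonded to C7, and C7 carries a methyl group. N8 bears a formal positive charge and C7 a formal negative charge. C6 has just two neighbours, the methylene carbon and N8, and bears no hydrogen. C7 also has just two neighbours, N8 and the methyl carbon, and bears no hydrogen either. The two atoms that receive the new bonds, C6 and C7, are the two neighbours of N8. C3-H3 breaks, C3 forms its new bond to C6, and H3 forms its new bond to C7. In the same step, C6-N8 drops to a single bond. The product bears no formal charge. C6 now carries a new methyl group, built on C3, beside its methylene end, and C7 now carries the former H3 beside its methyl group.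

The two barriers told here count from the separated molecules; in this class two molecules meet at the saddle point; all at B3LYP-D3(BJ)/def2-SVP, geometries and harmonic frequencies too, as ideal gases at 298.15 K and 1 atm each. Three terms lead from the electronic barrier to the free energy of activation: zero-point energy, thermal enthalpy, and minus the temperature times the entropy, each as a change. In electronic energy the barrier is 27.6 kcal/mol, in free energy 36.8 kcal/mol: this step's correction comes to +9.2 kcal/mol. At the saddle point the two partners travel and tumble as one body; the free motion that is lost shows in the entropy term, +10.6 kcal/mol by itself. 47 steps counted for the class: a median correction of +9.7 kcal/mol, four in five between +8.0 kcal/mol and +11.7 kcal/mol; this step's correction lies inside that range. A margin of 2.0 kcal/mol around the electronic barrier plus 9.7 kcal/mol took in at least four in five of these steps: keep it for a further step. 27.6 kcal/mol plus 9.7 kcal/mol makes 37.3 kcal/mol; computed: 36.8 kcal/mol; the gap, 0.5 kcal/mol, lies inside the margin.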